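`[H]/N=[C:6](N)\[C:1](C)=[C:8](\C)[CH:9]=O`

Take the bonds to be made and broken at C6, C9, C1 and C8 in `[H]/N=[C:6](N)\[C:1](C)=[C:8](\C)[CH:9]=O>>C[C:8]#[C:1]C.[H]/N=[C:6](/N)[CH:9]=O`, and read them off with me. The steps classed with this one are steps that start from one molecule, taken from a public data set and computed anew; they share one pattern of bonds with it: a carbon-carbon bond forms, two carbon-carbon bonds break and a carbon-carbon double bond becomes a triple bond. Of a structure only the changing bonds, and which of them have an atom in common, decide on membership; 10 non-hydrogen atoms is the largest member's size.

What do you have at the start? You have one open-chain molecule built around the double bond C1-C8, with a methyl group on each of its two carbons. C1 also carries C6, and C6 carries an imine nitrogen with its hydrogen and an amino group. C8 also carries C9, the carbon of a formyl group, with its hydrogen and its doubly bonded oxygen. Which bond is new? C6-C9 forms, and it joins the two carbons that stand at opposite ends of the chain C6, C1, C8, C9. Which bonds are lost? C6-C1 breaks and C8-C9 breaks, and with them the molecule comes apart into two. And C1-C8? It rises to a triple bond, and C1 and C8, each with its methyl group, make up one product. In the other product, C6 now bears C9 in the place of C1. How do you count the changes at each atom? Each of C6, C9, C1 and C8 has two of the four bonds on its account. At the saddle point these reacting atoms form a ring of four atoms.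

Measured from the minimum at the reactant end of the path, the two barriers share one level, B3LYP-D3(BJ)/def2-SVP, which also gave geometries and harmonic frequencies; the gas counts as ideal, 1 atm, 298.15 K; in this class one molecule passes through the saddle point. To the electronic barrier are added the changes in zero-point energy and thermal enthalpy and the entropy term, which is minus the temperature times the change in entropy. This step's barrier goes from 87.6 kcal/mol in electronic energy to 85.6 kcal/mol in free energy: by -2.0 kcal/mol. Over 52 counted steps of the class: a median correction of -3.0 kcal/mol, -4.0 kcal/mol to -2.1 kcal/mol for four in five; this step's correction lies over that range. A margin of 1.0 kcal/mol around the electronic barrier less 3.0 kcal/mol took in at least four in five of these steps: keep it for a further step. Tried on this step: 87.6 kcal/mol with 3.0 kcal/mol taken off comes to 84.6 kcal/mol; the calculation gives 85.6 kcal/mol: 1.0 kcal/mol off, inside the margin; the margin is the greater distance from the median to an end of the range, so a step past the end nearer the median may still fall inside it.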